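What is on the page? The drawn reaction is `Cn1cc(-c2ccnc3ccc(C#CC(C)(C)[OH:2])cc23)cn1.CN(C)c1cc[n+:5]([C:8](C)=O)cc1.CC(=O)[O-:1]>>Cn1cc(-c2ccnc3ccc(C#CC(C)(C)[O:2][C:8](C)=O)cc23)cn1.CC(=O)[OH:1].CN(C)c1cc[n:5]cc1`. What happens here is an acyl transfer from an acyl pyridinium ion to an alcohol, with a carboxylate taking the proton. The substrate carries a tertiary alcohol: O2, with H2 on it, stands on a carbon that bears two methyl groups and an alkyne arm. C8 is the acetyl carbon of the acetyl dimethylaminopyridinium, bonded to the ring nitrogen N5, which bears the positive charge as drawn. The acetate brings O1 and a negative charge. On the right stand the ester, with O2 on C8, the neutral acid, with the former H2 on O1, and the neutral pyridine. Across the arrow, O2-C8 forms, H2-O1 forms, C8-N5 breaks and O2-H2 breaks.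

What can be reasoned from this alone? The forecaster was shown the drawings, the changing bonds, the method and the questions, and no number. The forecaster pictured acetate held next to the hydroxyl group by ion pairing and removing H2 as a general base. It reasoned that the electrostatic stabilisation of that tight ion pair would be lost only partly at the saddle point. The acetyl dimethylaminopyridinium was thought to be a very strong acylating agent. The two methyl groups beside O2 should hinder the approach to C8 and raise the barrier. The forecaster reasoned that neutralising the charges would be strongly downhill and that the barrier should therefore be held down. The forecaster reasoned that O2 would become a good nucleophile only as acetate pulled its proton away. It expected the proton transfer to run ahead of the bond formation and H2 to lie nearer O1 than O2. The forecaster expected O2-C8 to be well developed yet clearly longer than a finished ester single bond, because N5 should remain partly attached to C8.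

What has to be known now is how high the barrier is and how long the forming bonds are at the transition state. An energy means nothing until its terms are fixed: counting starts at the reactant-side minimum, with gas-phase electronic energy; in that minimum the molecules lie together as one complex. The neural network potential OrbMol v2 supplied the coordinates and energies. The potential was fitted to ωB97M-V/def2-TZVPD. A small network taught on like steps at the potential's target DFT level corrected each electronic energy.

How high, then, is the barrier? The computation gives a barrier of 16.6 kcal/mol, and the blind guess of 12.0 kcal/mol for the barrier ended up 4.6 kcal/mol too low. And the energy balance across the step? It comes to a -10.1 kcal/mol reaction energy between the path's two minima, where the products stay together as one complex. One conformer and arrangement of the partners was followed, and a lower one is not ruled out.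

What are the distances at the transition state to be measured against? The reactant has C8-N5 measuring 1.46 Å at the path's reactant end and an O2-H2 distance of 1.00 Å at the path's start. The products show an O2-C8 length of 1.36 Å at the path's end and an H2-O1 distance of 0.98 Å at the path's end.

What remains of the bonds that break? The saddle point has C8-N5 at 1.53 Å at the transition state and an O2-H2 distance of 1.27 Å at the transition state. How far they have changed needs a yardstick: the bond orders are Wiberg's, from GFN2-xTB. The two breaking bonds carry a bond order of 0.81 for C8-N5 in the transition state and a bond order of 0.34 for O2-H2.

And the new ester bond? The same structure gives a bond order of 0.37 for O2-C8. In distance the computed structure has O2-C8 of length 1.92 Å in the transition structure, and the forecast of 1.70 Å for O2-C8 turned out 0.22 Å too short.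

That leaves the bond from H2 to O1, which carries a bond order of 0.48 for H2-O1. Its computed distance is an H2-O1 distance of 1.16 Å at the transition state, and the guess of 1.12 Å for H2-O1 proved 0.04 Å too short. Zero-point energy is missing from the electronic energies, and a hydrogen moves in this step. The path ends with the pyridine off the carbon, and a shallow adduct in between cannot be ruled out at the reference level.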